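In the step `C/[N:2]=[C:3](c1ccoc1)/[CH:7]=[C:5](/C)[O:8][C:1](C)=O>>C[N:2](/[C:3](c1ccoc1)=[CH:7]\[C:5](C)=[O:8])[C:1](C)=O`, which bonds have to be made and broken, between which labelled atoms, and what stands at those atoms on each side?

N2-C1 forms and O8-C1 breaks. The step drawn here, read from left to right, is a 1,5-shift of an acyl group from oxygen to nitrogen.

The reactant is one molecule, an imine and an enol acetate at once. N2 is the imine nitrogen and carries a methyl group. O8 is the ester oxygen on C5, and C1 is the carbonyl carbon of the acetyl group bound to it. Between N2 and O8 runs a chain of three carbons, C3, C7 and C5. A furan ring stands on C3, and a methyl group stands on C5.

The product is also one molecule, an enamide and a methyl ketone at once. C1 is now the carbonyl carbon of an amide, and N2, bearing the acetyl group and its methyl group, is the amide nitrogen. O8 carries no acyl group on this side: it is the ketone oxygen on C5. Along the chain the drawn bonds change as well. N2-C3 drops to a single bond, C3-C7 rises to a double bond, C7-C5 drops to a single bond, and C5-O8 rises to a double bond. Neither structure carries a formal charge.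

The two reaction energies told here are taken between the reactant and the product, each at its lowest located minimum, as the product side's energy less the reactant side's; throughout this class one molecule becomes another; energies, geometries and harmonic frequencies alike come from B3LYP-D3(BJ)/def2-SVP, gas phase; each species counts as an ideal gas at 1 atm, 298.15 K. In electronic energy the reaction energy is -12.8 kcal/mol, in free energy -12.7 kcal/mol: this step's correction comes to +0.1 kcal/mol. The correction splits into +0.4 kcal/mol from zero-point energy and thermal enthalpy and -0.3 kcal/mol from the entropy term. Across all classes, over 14,077 computed steps in which one molecule becomes another (none larger than 26 non-hydrogen atoms), around a median of 0.0 kcal/mol, four in five of the corrections lie from -1.7 kcal/mol to +2.8 kcal/mol; without a class to go by, the estimate is the electronic reaction energy itself, give or take 2.8 kcal/mol. Narrowed to this class (156 counted steps) the median correction is +1.4 kcal/mol and four in five fall between +0.5 kcal/mol and +2.4 kcal/mol; this step's own correction lies under that range. With the class known, add 1.4 kcal/mol to a further step's electronic reaction energy to get the one in free energy, with a margin of 1.0 kcal/mol, as far as that range reaches from the median; such a margin covers the correction alone and says nothing of how accurate either reaction energy is. Worked on this step, the rule by the count of molecules keeps -12.8 kcal/mol; computed: -12.7 kcal/mol; 0.1 kcal/mol apart, inside the count's margin of 2.8 kcal/mol. By the class's median, -12.8 kcal/mol plus 1.4 kcal/mol, the estimate for this step is -11.4 kcal/mol: a gap of 1.3 kcal/mol to the computed -12.7 kcal/mol, outside the class's margin of 1.0 kcal/mol; on this step the rule by the count of molecules is the closer of the two.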